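`[CH:5]#[N+:8][NH-:4].c1coc([C:9]#[N:2])n1>>c1coc(-[c:9]2[nH:4][n:8][cH:5][n:2]2)n1`

`[CH:5]#[N+:8][NH-:4].FC(F)(F)[C:9]#[N:2]>>FC(F)(F)[c:9]1[nH:4][n:8][cH:5][n:2]1`

The two reactions shown share their class: either one, taken from left to right as drawn, is a 1,3-dipolar cycloaddition of a nitrile imine to a cyano group.

The single change between the two structures is the group on C9: an oxazol-2-yl ring in the oxazol-2-yl member, a trifluoromethyl group in the trifluoromethyl member. On the left-hand side of each reaction stand two separate molecules. Shared by both members is a nitrile imine, a chain of C5, N8 and N4, with a formal positive charge on N8, a formal negative charge on N4 and a triple bond C5-N8. The partner is a nitrile, whose cyano group is the triple bond N2-C9. On the right-hand side stands one molecule, with a five-membered ring of C9, N4, N8, C5 and N2. Two bonds form, C5-N2 and N4-C9, and the formal charges are gone. C5-N8 and N2-C9 are triple bonds on the left-hand side and bonds of the ring on the right-hand side. The varied group sits directly on C9, an atom whose bonds change: on the left-hand side it is the substituent of the cyano carbon, on the right-hand side that of the ring carbon between N4 and N2. The oxazol-2-yl group joins C9 through its carbon between ring oxygen and ring nitrogen, the trifluoromethyl group through its carbon.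

A reaction energy is, for both members, the difference between the separate, relaxed molecules of the two sides, left-hand side subtracted from right-hand side; reaction energies are ranked with their signs, the more negative being the lower, and not ranked at 1.0 kcal/mol or less apart; the four reaction energies are electronic energies, computed for the gas phase; the structures of reactants and products were optimised once, at B3LYP-D3(BJ)/def2-SVP, and both levels use them. At M06-2X/def2-TZVP, -89.2 kcal/mol is computed as the reaction energy of the oxazol-2-yl member, -90.8 kcal/mol as that of the trifluoromethyl member, so that the trifluoromethyl member lies 1.6 kcal/mol lower. The reaction energies at ωB97M-V/def2-TZVP are -91.1 kcal/mol (the oxazol-2-yl member) and -92.4 kcal/mol (the trifluoromethyl member): the trifluoromethyl member is lower in reaction energy by 1.3 kcal/mol. The difference, the trifluoromethyl member's reaction energy less the oxazol-2-yl member's, is itself a reaction energy: that of a formal exchange, the trifluoromethyl member's reaction run forwards and the oxazol-2-yl member's run backwards. On going from M06-2X/def2-TZVP to ωB97M-V/def2-TZVP the reaction energy of the oxazol-2-yl member shifts by -1.9 kcal/mol, the one of the trifluoromethyl member by -1.6 kcal/mol; that takes the difference from -1.6 kcal/mol to -1.3 kcal/mol: a change of 0.3 kcal/mol. The count for this class covers 30 pairs built from 34 reactions: this change of level shifts a reaction energy by 2.8 kcal/mol and the difference within a pair by 0.4 kcal/mol, median sizes; in eight pairs out of ten the difference changes by at most 0.5 kcal/mol; a lower member can be named at M06-2X/def2-TZVP in 21 pairs: at ωB97M-V/def2-TZVP the same member is lower in 21, the other in none, and the call is too close in none; the pairs counted for the class include this pair. If a further pair from the class is to be judged, take the difference as it stands at M06-2X/def2-TZVP and use that value at ωB97M-V/def2-TZVP: eight pairs out of ten stay within 0.5 kcal/mol; in 21 of the 21 ranked pairs the lower member stays the same; single reaction energies are shifted at least twice as much, 2.8 kcal/mol against 0.4 kcal/mol in the median; what is measured is the change of level, not the error of either level. This pair's own difference changes by 0.3 kcal/mol between the two settings, within the rule's 0.5 kcal/mol; and the trifluoromethyl member keeps the lower reaction energy from M06-2X/def2-TZVP to ωB97M-V/def2-TZVP.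

How often such an estimate holds was counted on some computed cases of the class; for further cases it may hold less often.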